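On seeing the two structures, the forecaster thought of a cycloaddition in which a three-atom unit closes onto a terminal alkene. The drawn structures allow that much to be read directly: partner A is `[CH2:6]=[N+:8](C)[N-:7]C(C)=O`, which bears C6, N7 and N8, and partner B is `[CH2:1]=[CH:9]CC#N`, which bears C1 and C9. C6-C1 forms and N7-C9 forms, and the product `CC(=O)[N:7]1[C@H:9](CC#N)[CH2:1][CH2:6][N:8]1C` holds a five-membered ring with two adjacent nitrogen atoms. N7 bears the acetyl group, N8 a methyl group, and C9 carries the cyanomethyl group, while C1 is the unsubstituted end of the alkene.

What did the forecaster make of this? The forecaster reasoned that the acetyl group on N7 would spread out the negative charge, and it reasoned that this should make the barrier somewhat greater. The forecaster judged that the cyano group, set apart from the alkene by a methylene group, would do little for the double bond. A barrier of middling height above the complex of the two partners was therefore expected. As to the geometry, the forecaster argued that the carbon end C6 should reach the open end C1 readily, and it expected the contact of N7 with the substituted C9 to be the longer of the two. The forecaster assumed that the reaction would release only a limited amount of energy, and it concluded that the transition state should be central.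

What has to be known before any of this can be weighed? The geometry of the saddle point comes up at once. Is it a true saddle point at all? The optimised endo structure has a single imaginary frequency of 352i cm-1. How wide is the carbon-carbon gap there? The calculation finds C6-C1 measuring 2.17 Å at the transition state, and the forecast of 2.20 Å for C6-C1 came out 0.03 Å too long, which counts as a hit. What of the gap between nitrogen and carbon? The same structure shows N7-C9 measuring 2.30 Å. The forecast of 2.50 Å for N7-C9 came out 0.20 Å too long. For scale, the ring at the end of the reaction has C6-C1 measuring 1.54 Å at the product end of the path and N7-C9 measuring 1.47 Å.

A distance alone does not say how much of a bond exists, and a convention is needed here: bond orders are Wiberg bond orders in the IAO basis and charges are IAO charges, at B3LYP-D3(BJ)/def2-SVP. On that footing, C6-C1 has made 39% of its change in bond order at the transition state, and N7-C9 has made 29% of its change in bond order. The double bonds of the two partners can be asked the same question; computed for them are a C6-N8 bond order of 1.40 and a C1-C9 bond order of 1.55. One figure covers both new bonds: the two forming bonds have made 34% of their change in bond order on average. On where the saddle point lies along the way, the blind forecast that the transition state would be central does not hold: the transition state is early.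

How high is the climb, and from where is it counted? A statement of terms comes before any energy: what follows is electronic energy at ωB97M-V/def2-TZVP on geometries from B3LYP-D3(BJ)/def2-SVP in the gas phase wherever nothing else is named, with each barrier counted from the complex of the two partners. What does each molecule pay to reach its shape at the saddle point? In the breakdown, the 14.6 kcal/mol of electronic energy to distort partner A, the 8.9 kcal/mol of electronic energy to distort partner B and the electronic interaction energy of -18.7 kcal/mol between them add up to the barrier of 4.8 kcal/mol in electronic energy above the separated molecules at B3LYP-D3(BJ)/def2-SVP in the gas phase. How much energy is set free over the whole step? The two ends of the path are separated by a -41.4 kcal/mol reaction energy in electronic energy between the minima at the two ends of the path at ωB97M-V/def2-TZVP//B3LYP-D3(BJ)/def2-SVP in the gas phase. At this level, the step releases more energy than the limited amount that the forecaster assumed. That leaves the climb itself, for which the computed value is a 15.1 kcal/mol barrier in electronic energy above the complex of the two partners at ωB97M-V/def2-TZVP//B3LYP-D3(BJ)/def2-SVP in the gas phase. Set against that number, the blind forecast of 18.0 kcal/mol for the barrier in electronic energy above the complex of the two partners at ωB97M-V/def2-TZVP//B3LYP-D3(BJ)/def2-SVP in the gas phase came out 2.9 kcal/mol too high.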